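`C[CH:8]=[N+:1]=[N-:6].CSC1=CC(=O)[CH:5]=[CH:9]C1=O`

The ring to keep in view has five atoms: C8, N1, N6, C9 and C5. Here is the step as drawn: `C[CH:8]=[N+:1]=[N-:6].CSC1=CC(=O)[CH:5]=[CH:9]C1=O>>CSC1=CC(=O)[C@H:5]2[C@@H:8](C)[N:1]=[N:6][C@H:9]2C1=O`. As drawn, from left to right, this step is a 1,3-dipolar cycloaddition of a diazo compound to an alkene. Partner A is `C[CH:8]=[N+:1]=[N-:6]`, which bears N1, N6 and C8, and partner B is `CSC1=CC(=O)[CH:5]=[CH:9]C1=O`, which bears C5 and C9.

Reading the drawing: C8-C5 and N6-C9 form, two new bonds, and the pairing is fixed there, C8 going to C5 and N6 going to C9. C8-N1 drops to a single bond, and so does C5-C9. What sits around these atoms? C8 bears a methyl group and one hydrogen. Partner B is a six-membered ring with two carbonyl groups and a methylthio group. C5 and C9 each carry one hydrogen, and each stands next to a carbonyl carbon. The carbonyl carbon beside C9 is bonded to the carbon with the methylthio group; the one beside C5 is bonded to a ring carbon with one hydrogen.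

Open for now: how long are the two new bonds at the transition state, how high is the climb, and where does the step end?

The saddle point shows C8-C5 at 2.17 Å and N6-C9 at 2.32 Å at the transition state. For scale, the new ring closes with C8-C5 measuring 1.56 Å at the product end of the path and N6-C9 measuring 1.52 Å. Charges are IAO charges and bond orders are Wiberg bond orders in the IAO basis, at B3LYP-D3(BJ)/def2-SVP. How far has each new bond come? The bond order of C8-C5 at the transition state, 0.39, is larger than that of N6-C9, 0.27. C8-C5 has covered 40% of the way to its product bond order at the transition state, and N6-C9 has covered 27% of the way to its product bond order. On average the two forming bonds stand at 34% of their change in bond order, with a synchronicity of 0.81 at the transition state. Around the rest of the ring I note a C8-N1 bond order of 1.24 at the transition state, a C5-C9 bond order of 1.44 and an N1-N6 bond order of 2.31. The transition state is early, and the path has a single stage.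

Which partner gives up charge? Partner A has given up 0.23 e of charge at the transition state, and partner B has taken up 0.23 e of charge at the transition state. Locally, C8 carries -0.20 e on C8 at the reactant end of the path and -0.09 e on C8 at the transition state.

Now the height of the barrier. Unless the sentence names something else, read every energy as free energy (harmonic, 1 atm) at PBE0-D3(BJ)/def2-SVP on geometries from B3LYP-D3(BJ)/def2-SVP in the gas phase and every barrier as measured from the separated molecules. In the calculation, level after level on the same structures (the saddle point and the minima on both sides, from B3LYP-D3(BJ)/def2-SVP), the barrier in free energy (harmonic, 1 atm) above the separated molecules in the gas phase reads 16.1 kcal/mol at B3LYP-D3(BJ)/def2-SVP, 15.0 kcal/mol at B3LYP-D3(BJ)/6-31G(d), 17.9 kcal/mol at M06-2X/6-31G(d), 16.8 kcal/mol at PBE0-D3(BJ)/def2-TZVP and 14.7 kcal/mol at PBE0-D3(BJ)/def2-SVP. What does a continuum medium change? At B3LYP-D3(BJ)/def2-SVP, in electronic energy, the SMD (solvation model based on density) continuum model of acetonitrile in place of the gas phase lowers the barrier, counted from the separated molecules, by 1.5 kcal/mol. At B3LYP-D3(BJ)/def2-SVP, in electronic energy, the SMD (solvation model based on density) continuum model of toluene in place of the gas phase moves the barrier, counted from the separated molecules, by 0.1 kcal/mol: the two values count as about the same.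

Where does the step end? It closes with a -18.2 kcal/mol reaction energy in free energy (harmonic, 1 atm) between the separate, relaxed molecules of the two sides at PBE0-D3(BJ)/def2-SVP//B3LYP-D3(BJ)/def2-SVP in the gas phase.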